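`COc1cccc(CC[S@@H+:1][SiH2-:9])c1>>COc1cccc(CC[S:1][SiH3:9])c1`

`COc1ccc(CC[S@@H+:1][SiH2-:9])cc1>>COc1ccc(CC[S:1][SiH3:9])cc1`

Read from left to right, both reactions drawn here are of one class: each is a shift of a hydrogen from sulfur to silicon in the Lewis adduct of a silylene with a single thiol molecule, the second half of the insertion into the S-H bond, computed in the gas phase.

Both reactions share one reacting core. In each reactant a sulfur atom, S1, carries a formal positive charge and three substituents: the hydrogen H1, the silicon atom Si9 and a two-carbon chain that ends at a benzene ring. Si9 carries a formal negative charge and two hydrogens of its own. In the same step, for the 3-methoxyphenyl member and the 4-methoxyphenyl member alike, the Si9-H1 bond forms and the S1-H1 bond breaks. S1 and Si9 are drawn as bonded in reactant and product alike, and the chain and ring are drawn unchanged. The products carry no formal charges: S1 bears Si9 and the chain, and Si9 bears three hydrogens, the former H1 among them. The one change from member to member is the position of a methoxy group on the ring. In the 3-methoxyphenyl member it stands meta to the chain, and in the 4-methoxyphenyl member it stands para to the chain. In both it sits further off, on neither a reacting atom nor a neighbour of one: the two methylene carbons of the chain and the ring lie between it and S1.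

The barriers are given in electronic energy, in the gas phase; gaps of 1.0 kcal/mol or less are left uncalled; the geometries come from B3LYP-D3(BJ)/def2-SVP for both levels; both members' barriers are counted from the reactant at its lowest located minimum.

At M06-2X/def2-TZVP one finds a barrier of 19.5 kcal/mol for the 3-methoxyphenyl member and of 20.8 kcal/mol for the 4-methoxyphenyl member: the two lie 1.3 kcal/mol apart, and the 3-methoxyphenyl member has the lower barrier.

For the 3-methoxyphenyl member the barrier at ωB97M-V/def2-TZVP is 20.7 kcal/mol, for the 4-methoxyphenyl member it is 22.0 kcal/mol: the 3-methoxyphenyl member has the lower barrier, by 1.3 kcal/mol.

From M06-2X/def2-TZVP to ωB97M-V/def2-TZVP the 3-methoxyphenyl member's barrier moves by +1.2 kcal/mol and the 4-methoxyphenyl member's by +1.2 kcal/mol: taken as the 4-methoxyphenyl member's barrier less the 3-methoxyphenyl member's, the gap is +1.3 kcal/mol before the change and after, the same to the tenth.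

With 123 pairs of 117 reactions of this class counted, a gap moves by 0.1 kcal/mol in the median where a barrier moves by 1.1 kcal/mol (sizes alone), and by 0.3 kcal/mol or less in eight pairs of ten; of the 61 pairs whose gap is called at M06-2X/def2-TZVP, the order at ωB97M-V/def2-TZVP is the same in 57, the reverse in none and too close to call in 4; this pair is one of those counted.

If a further pair of this class is in question, carry the gap over from M06-2X/def2-TZVP to ωB97M-V/def2-TZVP unchanged and allow 0.3 kcal/mol, which covers eight cases of ten; a barrier by itself moves by 1.1 kcal/mol in the median, at least twice as far as a gap (0.1 kcal/mol); these numbers leave aside how near either level comes to the truth.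

Here the gap moves by 0.0 kcal/mol, which is within the allowance of 0.3 kcal/mol; and the order stands: the lower barrier is the 3-methoxyphenyl member's at M06-2X/def2-TZVP and at ωB97M-V/def2-TZVP.

How often such an estimate holds was counted on some computed cases of the class; for further cases it may hold less often.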